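Chlorine on one carbon, an ethyl group on another, a methyl ester group on a third: these are the groups that sit on the reacting atoms in `Cl[C:4]#[N+:9][O-:8].CC[C:3]#[C:6]C(=O)OC>>CC[c:3]1[c:4](Cl)[n:9][o:8][c:6]1C(=O)OC`. The step drawn here, read from left to right, is a 1,3-dipolar cycloaddition of a nitrile oxide to an alkyne. The nitrile oxide `[O-:8][N+:9]#[C:4]Cl` is a chain of three atoms, C4, N9 and O8, with the chlorine atom on C4. C4 and N9 are joined by a triple bond. N9 carries a formal plus charge, and O8, at the end of the chain, carries a formal minus charge. C4 has no substituent apart from the chlorine atom, and O8 bears nothing beyond N9. The alkyne `CC[C:3]#[C:6]C(=O)OC` has its triple bond between C3 and C6. C3 bears the ethyl group, attached through its methylene end. C6 bears the methyl ester group, attached through the carbonyl carbon. Neither alkyne carbon carries a hydrogen, so both ends of the triple bond are substituted. The ends of the chain meet the ends of the alkyne. C4-C3 forms as a new carbon-carbon bond, and O8-C6 forms as a new carbon-oxygen bond. Two bonds form and none breaks. With the ring written in alternating bonds, the triple bond C4-N9 drops to a double bond, and the triple bond C3-C6 drops to a double bond. What is new in `CC[c:3]1[c:4](Cl)[n:9][o:8][c:6]1C(=O)OC` is a five-membered ring that holds both new bonds, with no formal charges left; in it C4 has the chlorine atom, C3 the ethyl group and C6 the methyl ester group, and O8 now bears C6 beside N9. On geometries from B3LYP-D3(BJ)/def2-SVP throughout: electronic energies in the gas phase, with barriers from the separated molecules. 6.1 kcal/mol at B3LYP-D3(BJ)/def2-SVP, 8.6 kcal/mol at B3LYP-D3(BJ)/def2-TZVP: this step's barrier moves by +2.5 kcal/mol between the two. Its class, 111 steps computed alike, has a median of +2.8 kcal/mol for that change, with eight of ten from +2.2 kcal/mol to +3.8 kcal/mol: this step lies inside that span. The barrier at B3LYP-D3(BJ)/def2-SVP with the class's median added came within 1.0 kcal/mol of the barrier at B3LYP-D3(BJ)/def2-TZVP in eight of ten or more of these steps: allow for as much on a next step of the class. On this step itself 6.1 kcal/mol with the median added gives 8.9 kcal/mol, 0.3 kcal/mol from the 8.6 kcal/mol at B3LYP-D3(BJ)/def2-TZVP: within that allowance; taken as it is, the barrier at B3LYP-D3(BJ)/def2-SVP misses that at B3LYP-D3(BJ)/def2-TZVP by 2.5 kcal/mol; this step is itself among the 111 steps counted.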